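Picture yourself in the forecaster's seat. You could see the structures, the bonds that change, the level and the medium, and you could see no number from the calculation. Here is what lay on the desk: `CCC[C:7](=O)[O:4]/[CH:8]=[CH:2]\[CH:9]=[N:6]\C>>CCC[C:7](=O)[N:6](C)/[CH:9]=[CH:2]\[CH:8]=[O:4]`.

The step drawn here, read from left to right, is a 1,5-shift of an acyl group from oxygen to nitrogen.

Read the drawing with me. What does the left side hold? C7 is the acyl carbon: it carries a propyl chain and a carbonyl oxygen, and it is bound to O4. O4 sits on C8, C8 is double-bonded to C2, C2 is joined to C9, and C9 is double-bonded to N6, which carries a methyl group. What has to change? N6-C7 forms and O4-C7 breaks. C8-O4 rises to a double bond and C9-C2 rises to a double bond, while N6-C9 drops to a single bond and C2-C8 drops to a single bond. On the right side you have an aldehyde carbon at C8, and N6 now carries the acyl group, the methyl group and C9.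

So what would you say about the climb? The forecaster pictured a cyclic transition state with both partial bonds present. The forecaster judged that an amide beside a conjugated aldehyde would be clearly more stable than an enol ester beside a neutral imine. It also reasoned that nitrogen attack on the carbonyl carbon would separate charge with no polar medium to support it, and that the electrons would have to reorganise in concert. On that reasoning the forecaster guessed a figure for the barrier. And the geometry? The forecaster expected the forming nitrogen-carbon bond to be still long and the breaking oxygen-carbon bond to be moderately stretched from its ester value. The forecaster reasoned that both partial bonds would be of comparable length and that the shift of the pi system would stand midway, so it concluded that the transition state would be central.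

Now for the energies, and you need the convention: unless something else is named, an energy here is an electronic energy at ωB97X-D/def2-TZVP on geometries from B3LYP-D3(BJ)/def2-SVP in the gas phase, and a barrier is counted from the minimum at the reactant end of the path. Start with the balance of the whole step: the calculation gives a -6.4 kcal/mol reaction energy in electronic energy between the minima at the two ends of the path at ωB97X-D/def2-TZVP//B3LYP-D3(BJ)/def2-SVP in the gas phase. How high is the climb? In the calculation, on the geometries optimised at B3LYP-D3(BJ)/def2-SVP, the saddle point's and those of the minima on both sides, the barrier in electronic energy above the minimum at the reactant end of the path in the gas phase comes to 7.3 kcal/mol at B3LYP-D3(BJ)/def2-SVP, 9.5 kcal/mol at M06-2X/6-311+G(d,p), 10.1 kcal/mol at M06-2X/6-31G(d), 8.6 kcal/mol at ωB97X-D/def2-SVP and 9.6 kcal/mol at ωB97X-D/def2-TZVP. The blind forecast of 30.0 kcal/mol for the barrier in electronic energy above the minimum at the reactant end of the path at ωB97X-D/def2-TZVP//B3LYP-D3(BJ)/def2-SVP in the gas phase lies 20.4 kcal/mol over the calculated value.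

Next, the saddle point itself. Take the bond that forms: the path ends on N6-C7 measuring 1.42 Å at the product end of the path, and on the way it passes through N6-C7 measuring 1.87 Å at the transition state. The forecast of 2.00 Å for N6-C7 is 0.13 Å longer than the calculated value and counts as a hit. And the bond that breaks? Start from O4-C7 measuring 1.39 Å at the reactant end of the path; next comes O4-C7 measuring 1.57 Å at the transition state. The forecast of 1.90 Å for O4-C7 is 0.33 Å longer than the calculated value.

What does the electronic structure add? One definition comes in here: the charges are IAO charges and the bond orders are of Wiberg's kind, in the IAO basis, at B3LYP-D3(BJ)/def2-SVP. On the nitrogen you can set a charge of -0.27 e on N6 at the reactant end of the path beside a charge of -0.18 e on N6 at the transition state. On the acyl carbon you can set a charge of 0.54 e on C7 at the reactant end of the path beside a charge of 0.51 e on C7 at the transition state. The two bonds at the acyl carbon show N6-C7 with a bond order of 0.44 and O4-C7 with a bond order of 0.66. The carbon chain of the linker carries C9-C2 with a bond order of 1.23 and C2-C8 with a bond order of 1.55. The bonds out to the two heteroatoms carry C8-O4 with a bond order of 1.26 and N6-C9 with a bond order of 1.66.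

So how far have the bonds come? N6-C7 has made 42% of its change in bond order, and O4-C7 has made 32% of its change in bond order. On average the two forming and breaking bonds stand at 37% of their change in bond order. The blind forecast that the transition state would be central does not hold: the saddle point is early.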